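In `O=[C:9]1[CH:6]=[C:8](C(F)(F)F)[C@@H:2]1Cl>>O=[C:9]=[CH:6]/[C:8](C(F)(F)F)=[CH:2]\Cl`, C9-C2 breaks, and no bond forms anywhere. Three other bonds change order between the drawn structures. C9-C6 rises to a double bond. C8-C2 rises to a double bond, and C6-C8 drops to a single bond. The reactant is a cyclobutenone: C9, C6, C8 and C2 make up a four-membered ring, with the carbonyl group at C9 and the ring double bond between C6 and C8. C2 is the saturated ring carbon; it carries the chlorine and one hydrogen, and it is the one stereocentre of the reactant. C8 carries the trifluoromethyl group, and C6 carries one hydrogen. Of the four ring bonds, C9-C2 is the one that breaks, so the ring opens and a chain of four carbons remains. The bookkeeping needs two electron pairs: the sigma pair of C9-C2 and the pi pair of the ring double bond are redistributed into a pi pair between C9 and C6 and a pi pair between C8 and C2. Neither structure carries a formal charge, and reactant and product hold the same atoms, so the step is an isomerisation. At C9 the product has two double bonds in a row, one to oxygen and one to C6: this end of the chain is a ketene. At the other end, C2 is a doubly bonded carbon with the chlorine and the hydrogen still on it, so the stereocentre of the reactant is gone and the drawn product has one defined geometry about C8-C2. How high is the saddle point that separates the ring from the open ketene?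

Energies are electronic, at B3LYP-D3(BJ)/def2-SVP; the barrier is counted from the minimum at the reactant end of the path; each number in a solvent rests on single points at the gas-phase geometries and is set against the gas phase; 0.5 kcal/mol or less counts as about the same. The calculation finds a barrier of 31.4 kcal/mol in the gas phase for this ring opening. For acetonitrile, the conductor-like model raises the barrier by 1.7 kcal/mol; SMD raises it by 2.3 kcal/mol. The chlorine stays on C2 and the trifluoromethyl group stays on C8 throughout the step. For toluene, the conductor-like model raises the barrier by 0.9 kcal/mol; SMD raises it by 1.6 kcal/mol. In the conductor-like model the barrier comes out 0.8 kcal/mol higher in acetonitrile than in toluene. The charges are IAO charges. The labelled atoms are C9, the carbonyl carbon, C6, the ring carbon with the hydrogen, C8, the ring carbon with the trifluoromethyl group, and C2, the ring carbon with the chlorine; at them C9-C2 breaks, C9-C6 rises to a double bond, C8-C2 rises to a double bond, and C6-C8 drops to a single bond. Signs aside, the labelled atoms bear 0.22 e more charge at the transition state than at the reactant end of the path. In every 100 steps computed alike whose labelled atoms bear over 0.10 e more charge, signs aside, at the transition state, acetonitrile in the conductor-like model lowers the barrier in 64, raises it in 15 and leaves it about the same in 21: this step belongs to the 15 with the higher barrier; in SMD acetonitrile raises this step's barrier.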